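`CC[CH:4]=[N+:2]=[N-:7].c1cc(C[C:8]#[CH:9])co1>>CC[C@@H:4]1[N:2]=[N:7][CH:9]=[C:8]1Cc1ccoc1`

`CC[CH:4]=[N+:2]=[N-:7].c1coc(C[C:8]#[CH:9])n1>>CC[C@@H:4]1[N:2]=[N:7][CH:9]=[C:8]1Cc1ncco1`

Read from left to right, both reactions drawn here are of one class: each is a 1,3-dipolar cycloaddition of a diazo compound to an alkyne.

The 3-furyl member and the oxazol-2-yl member start from one and the same diazo compound. Its carbon C4 carries an ethyl group and a hydrogen and is doubly bonded to the central nitrogen N2, which is in turn bonded to the terminal nitrogen N7; N2 bears the formal positive charge and N7 the formal negative charge. The partner in each reaction is a terminal alkyne, in which a triple bond joins C8 to C9: C9 carries a hydrogen and C8 carries a methylene group. Two bonds form, C4-C8 and N7-C9, and no bond breaks as drawn. C4-N2 drops to a single bond and C8-C9 drops to a double bond. Each product is a neutral five-membered ring with two adjacent nitrogen atoms. The one group that is changed stands on the methylene group. The 3-furyl member carries a furan ring, bound through a ring carbon that is not adjacent to the oxygen; the oxazol-2-yl member carries an oxazole ring, bound through the ring carbon between oxygen and nitrogen. This group is separated by the methylene carbon from C8, an atom that gains a bond.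

Both levels use one set of geometries, optimised at B3LYP-D3(BJ)/def2-SVP; the barriers are given in electronic energy, in the gas phase; no lower barrier is named where the two lie within 1.0 kcal/mol; the zero of both barriers is the separated molecules. For the 3-furyl member the barrier at B3LYP/def2-SVP is 18.6 kcal/mol, for the oxazol-2-yl member it is 16.6 kcal/mol: the two lie 2.0 kcal/mol apart, and the oxazol-2-yl member has the lower barrier. At B3LYP-D3(BJ)/def2-SVP the calculation gives 9.2 kcal/mol for the 3-furyl member and 8.3 kcal/mol for the oxazol-2-yl member: the two lie 0.9 kcal/mol apart, too close to call. The change from B3LYP/def2-SVP to B3LYP-D3(BJ)/def2-SVP moves the 3-furyl member's barrier by -9.4 kcal/mol and the oxazol-2-yl member's by -8.3 kcal/mol; with its sign, as the oxazol-2-yl member's barrier less the 3-furyl member's, the gap reads -2.0 kcal/mol and then -0.9 kcal/mol: a move of 1.1 kcal/mol. Over 327 counted pairs, made of 313 reactions of this class, a gap moves by 0.7 kcal/mol in the median where a barrier moves by 6.9 kcal/mol (sizes alone), and by 1.8 kcal/mol or less in eight pairs of ten; where the gap is called at B3LYP/def2-SVP, in 238 pairs, the order holds at B3LYP-D3(BJ)/def2-SVP in 184, turns in 11 and is too close to call in 43; the count takes in this pair too. Should a further pair of this class come up, take the gap at B3LYP/def2-SVP as the estimate of the gap at B3LYP-D3(BJ)/def2-SVP, usually to within 1.8 kcal/mol; a barrier by itself moves by 6.9 kcal/mol in the median, at least twice as far as a gap (0.7 kcal/mol); the 1.8 kcal/mol comes from the spread of the gaps' moves and says nothing of the error of either level. The gap of this pair moves by 1.1 kcal/mol, which lies within the 1.8 kcal/mol that covers eight cases of ten; the oxazol-2-yl member has the lower barrier at B3LYP/def2-SVP; at B3LYP-D3(BJ)/def2-SVP the two are too close to call.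

How often such an estimate holds was counted on some computed cases of the class; for further cases it may hold less often.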